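The forecaster could see the structures and the bonds that change, and it could see no number of the calculation. On the reactant side stands a four-membered ring ketone, `CCC[C@H:7]1[CH2:3][CH2:2][C:1]1=O`. In that ring C1 carries the oxygen, C7 carries the propyl group, and C2 and C3 are the two methylene carbons. On the product side stand the ketene `CCC[CH:7]=[C:1]=O` and ethene `[CH2:3]=[CH2:2]`. C7-C3 and C2-C1 break, while C7-C1 and C3-C2 each rise to a double bond.

How high should the climb be? The forecaster reasoned that the cost would come from breaking two carbon-carbon single bonds, set against the gain of a cumulated double bond system and an alkene pi bond. It expected that exchange to be clearly uphill. It also reasoned that a thermal cycloreversion with no charged or radical leaving group would need a barrier above those of pericyclic steps with good orbital overlap.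

Which ring bond should stretch further at the saddle point? The forecaster argued from the reverse reaction. In that direction the central ketene carbon C1 should bond to the alkene first as the electrophilic end, and the terminal carbon C7 should bond late. It inferred that C7-C3 would be far along in breaking at the transition state, and that C2-C1 would still be substantially intact. The propyl group was thought to ease the loosening of C7-C3 by stabilizing partial radical or carbanion-like character at C7, but the forecaster was mistaken about the carbanion, which an alkyl group normally destabilizes. It guessed a length for each of the two bonds, with C7-C3 the longer.

Where on the path should the saddle point sit? The products were expected to lie well above the reactant, and the saddle was expected to resemble a ring already largely opened on one side. The forecaster concluded that the transition state would be late.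

Now to the calculation, and to the height of the climb. The level is ωB97M-V/def2-TZVP//B3LYP-D3(BJ)/def2-SVP in the gas phase and the energies are given in electronic energy, unless something else is named; a barrier is counted from the minimum at the reactant end of the path. The step as a whole carries a reaction energy of 27.5 kcal/mol in electronic energy between the minima at the two ends of the path at ωB97M-V/def2-TZVP//B3LYP-D3(BJ)/def2-SVP in the gas phase. How high does the saddle point stand above the reactant? Keeping the structures of the saddle point and of the minima on both sides as B3LYP-D3(BJ)/def2-SVP gave them, the barrier in electronic energy above the minimum at the reactant end of the path in the gas phase is 50.8 kcal/mol at B3LYP-D3(BJ)/def2-SVP, 46.3 kcal/mol at B3LYP-D3(BJ)/def2-TZVP, 56.4 kcal/mol at PBE0-D3(BJ)/def2-SVP, 60.0 kcal/mol at ωB97X-D/def2-SVP and 55.1 kcal/mol at ωB97M-V/def2-TZVP. The blind forecast of 54.0 kcal/mol for the barrier in electronic energy above the minimum at the reactant end of the path at ωB97M-V/def2-TZVP//B3LYP-D3(BJ)/def2-SVP in the gas phase was 1.1 kcal/mol too low, which counts as a hit.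

What do the two breaking bonds look like at the saddle point? The ring starts with C7-C3 at 1.56 Å at the reactant end of the path and comes to C7-C3 at 2.59 Å at the transition state. The forecast of 2.40 Å for C7-C3 was 0.19 Å too short.

The second ring bond starts with C2-C1 at 1.53 Å at the reactant end of the path and comes to C2-C1 at 1.78 Å at the transition state. The forecast of 1.90 Å for C2-C1 was 0.12 Å too long, which counts as a hit.

How far has each bond come, and where does that put the saddle point on the path? The bond orders are of Wiberg's kind, in the IAO basis and the charges are IAO charges, at B3LYP-D3(BJ)/def2-SVP. The two breaking bonds stand at a C7-C3 bond order of 0.27 at the transition state and a C2-C1 bond order of 0.56. The two bonds on their way to double bonds stand at a C7-C1 bond order of 1.41 and a C3-C2 bond order of 1.35. C7-C3 has made 73% of its change in bond order, and C2-C1 has made 42% of its change in bond order. The two breaking bonds have made 57% of their change in bond order on average. The calculation also assigns the step a synchronicity of 0.72 at the transition state. The path has a single stage. The blind forecast that the transition state would be late does not hold: the saddle point is central.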